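The ring of atoms in which the bonds change is the thing to find in the reaction as drawn: `CS(=O)(=O)[N:4]=[N+:9]=[N-:8].COC[C:1](C(=O)OC)=[CH2:3]>>COC[C@:1]1(C(=O)OC)[N:8]=[N:9][N:4](S(C)(=O)=O)[CH2:3]1`. As drawn, from left to right, this step is a 1,3-dipolar cycloaddition of an azide to an alkene. At the saddle point the reacting atoms form a ring of five: N4, N9, N8, C1 and C3.

What are the two molecules? The azide `CS(=O)(=O)[N:4]=[N+:9]=[N-:8]` is a chain of three nitrogens on a sulfur atom. N4 is bonded to that sulfur, N9 is the central atom and carries the formal positive charge, and N8 is the terminal atom and carries the formal negative charge. The alkene `[CH2:3]=[C:1](COC)C(=O)OC` has its double bond between C1 and C3.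

What sits on the reacting atoms? N4 bears a methanesulfonyl group, whose sulfur holds two oxygens and a methyl group. N9 and N8 bear no group: N9 is bonded to the two other nitrogens alone, and N8 to N9 alone. C3 is a methylene end with two hydrogens. C1 has no hydrogen and bears two groups: a methyl ester group, joined through its carbonyl carbon, and a methoxymethyl group, joined through its methylene carbon.

Which ends meet? Two bonds form. N4-C3 joins the nitrogen with the sulfonyl group to the methylene end of the alkene. N8-C1 joins the terminal nitrogen to the carbon with the ester and methoxymethyl groups.

What becomes of the old bonds? None is drawn as broken. C3-C1 drops to a single bond, and N4-N9 drops to a single bond. N9-N8 is drawn as a double bond on both sides of the arrow, and the formal charges on N9 and N8 are gone on the right-hand side.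

What stands at the end? In the product `COC[C@@:1]1(C(=O)OC)[CH2:3][N:4](S(C)(=O)=O)[N:9]=[N:8]1` the atoms C1, N8, N9, N4 and C3 are joined in one ring, in that order, with C3 bonded back to C1. Its one double bond lies between N8 and N9. N4 still carries the methanesulfonyl group, and C3 is a methylene group between N4 and C1. C1 now has four different neighbours, the ester carbon, the methoxymethyl carbon, N8 and C3, and it is drawn with one definite configuration.

Energies are electronic, at B3LYP-D3(BJ)/def2-SVP in the gas phase, counted from the complex of the two partners; how far a bond has come means the share made of its change in Wiberg bond order between the path's two ends. 20.6 kcal/mol up to the saddle point, -13.7 kcal/mol from end to end of the path. The saddle point has N4-C3 at 2.04 Å (bond order 0.39) and N8-C1 at 2.28 Å (bond order 0.29).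

The 434 steps of its class, computed alike, have a median of 35% for how far the two forming bonds have come at the saddle point, and eight of ten lie between 26% and 39%; here it is 35% on the mean: this step lies inside that span. Up to a reaction energy of -21.0 kcal/mol, their median, these steps make up the more downhill half, with saddle points at a median of 34%; the other half at 37%: in this class the bonds have come less far at the saddle points of the more downhill steps; this step is of the less downhill half. Three classes, computed alike and ordered by their median reaction energies, each with that median and, behind it, the median of how far the bonds have come at its saddle points: 45 steps of the kind an addition of a singlet carbene to an alkyne (a cyclopropene forms): -66.8 kcal/mol, 26%; this step's own class, 434 steps: -21.0 kcal/mol, 35%; 210 steps of the kind a Diels-Alder reaction of an azine with an alkene: -7.0 kcal/mol, 42%. A next step of this step's class has 9 points to allow for around the class's median: eight of ten or more of its steps keep within that; less far the more downhill that next step is. At the more reliable ωB97M-V/def2-TZVP the median reaction energy for the Diels-Alder reaction of an azine with an alkene would be about -13 kcal/mol in place of -7.0 kcal/mol.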